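In `C[C:5](=[O:8])[C:7](c1ccccn1)=[C:3]=[O:4].C[CH:1]=[O:2]>>C[C:5]1=[C:7](c2ccccn2)[C:3](=[O:4])[O:2][C@H:1](C)[O:8]1`, the bonds that have to be made are O8-C1 and C3-O2. No bond is broken outright as drawn, and the remaining changes are changes of bond order. As drawn, from left to right, this step is a [4+2] cycloaddition of an alpha-oxoketene with a carbonyl compound to a 1,3-dioxin-4-one.

One partner is `C[C:5](=[O:8])[C:7](=[C:3]=[O:4])c1ccccn1`. Its reacting skeleton is a chain of four atoms: O8, double-bonded to C5; C5, which also carries a methyl group; C7, joined to C5 by a single bond; and C3, double-bonded to C7 on one side and to O4 on the other. C7 carries one further substituent, a pyridine ring attached through the ring carbon next to the ring nitrogen. The other partner is acetaldehyde, `C[CH:1]=[O:2]`, in which C1 carries a methyl group and a hydrogen and is double-bonded to O2.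

The acetyl oxygen O8 bonds to the aldehyde carbon C1, and the aldehyde oxygen O2 bonds to the ketene carbon C3. C5-C7 rises to a double bond, while O8-C5, C7-C3 and C1-O2 each drop to a single bond. O4 stays on C3 as a carbonyl oxygen, drawn with a double bond on both sides of the arrow.

New in the product is a six-membered ring of C1, O2, C3, C7, C5 and O8, in which C1 lies between the two ring oxygens. C1 now bears four different substituents and is drawn with one configuration, and C3 is the carbonyl carbon of a cyclic ester.

Barriers from the separated molecules, in electronic energy, in the gas phase, on geometries optimised at B3LYP-D3(BJ)/def2-SVP. -5.6 kcal/mol: by so much this step's barrier moves from B3LYP/def2-SVP, 9.6 kcal/mol, to B3LYP-D3(BJ)/def2-SVP, 4.0 kcal/mol. In its class, 43 steps computed alike, the same change comes to -6.6 kcal/mol in the median and to between -7.9 kcal/mol and -5.5 kcal/mol in eight of ten: this step lies inside that span. For a next step of this class computed alike: add the class's median to the barrier at B3LYP/def2-SVP and allow for 1.3 kcal/mol: so near the sum came to the barrier at B3LYP-D3(BJ)/def2-SVP in eight of ten or more of these steps. Tried on this step: 3.0 kcal/mol expected, 4.0 kcal/mol found at B3LYP-D3(BJ)/def2-SVP: off by 1.0 kcal/mol, inside the allowance.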